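Start from the drawing: `CC(C)O[C:4]1=[C:9](C(F)(F)F)[C@H:5]2CC[C@@H:7]1[C:3]2=[O:2]>>CC(C)O[C:4]1=[CH:7]CC[CH:5]=[C:9]1C(F)(F)F.[C-:3]#[O+:2]`. C4 carries the isopropoxy group through its oxygen, and C9, its partner in the carbon-carbon double bond, carries the trifluoromethyl group. C5 stands next to C9, and C7 stands next to C4. Each of C5 and C7 also holds a hydrogen and one methylene of a two-carbon bridge, and C3, the carbonyl carbon, links the two of them.

The step drawn here, read from left to right, is a cheletropic loss of carbon monoxide from a cyclic ketone to a diene.

Two bonds break: C5-C3 and C7-C3. C5-C9 and C4-C7 gain double-bond character, C9-C4 drops to a single bond, and C3-O2 rises to a triple bond. Carbon monoxide departs as a separate molecule, and what remains is a ring with two double bonds. The substituents sit on neither end of a breaking bond, yet the two ends have different neighbours: C5 lies beside the carbon with the trifluoromethyl group, C7 beside the carbon with the isopropoxy group. Does that difference show in the two breaking bonds? Settling this takes their lengths and their progress at the transition state.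

How long are these bonds to begin with? The reactant has a C5-C3 distance of 1.54 Å at the reactant end of the path and a C7-C3 distance of 1.55 Å. Along the path, the calculation has C5-C3 at 2.07 Å and C7-C3 at 2.10 Å at the transition state.

Length alone leaves progress open. The bond orders are of Wiberg's kind, in the IAO basis and the charges are IAO charges, at B3LYP-D3(BJ)/def2-SVP. C5-C3 has made 55% of its change in bond order at the transition state, and C7-C3 has made 56% of its change in bond order. C7-C3 and C5-C3 are about equally far along at the transition state, with a synchronicity of 0.98 at the transition state.

What becomes of the departing carbon? C3 carries a charge of 0.40 e on C3 at the reactant end of the path, and the calculation then has a charge of 0.19 e on C3 at the transition state.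

What shape does the path take, and where on it does the saddle point lie? Along the path the bonds change in one stage, and the saddle point is central.

How high is the climb, and how much does the answer vary with the functional and basis set? The setting, unless another is named: enthalpy, ωB97X-D/def2-TZVP//B3LYP-D3(BJ)/def2-SVP, the gas phase, with a barrier measured from the minimum at the reactant end of the path. On the geometries optimised at B3LYP-D3(BJ)/def2-SVP, the saddle point's and those of the minima on both sides, the barrier in enthalpy above the minimum at the reactant end of the path in the gas phase comes to 32.3 kcal/mol at B3LYP-D3(BJ)/def2-SVP, 32.1 kcal/mol at B3LYP/6-31G(d), 33.0 kcal/mol at M06-2X/6-311+G(d,p), 33.6 kcal/mol at M06-2X/6-31G(d) and 38.3 kcal/mol at ωB97X-D/def2-TZVP.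

Where does the step end? The step closes with a reaction energy of 6.4 kcal/mol at ωB97X-D/def2-TZVP//B3LYP-D3(BJ)/def2-SVP in the gas phase, in enthalpy, between the minima at the two ends of the path.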